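`CN1[CH2:8][CH:6]=[C:7](C(F)F)[CH2:3]1`

A methyl group sits on the ring nitrogen and a difluoromethyl group sits on C7 in the step `CN1[CH2:8][CH:6]=[C:7](C(F)F)[CH2:3]1>>Cn1[cH:8][cH:6][c:7](C(F)F)[cH:3]1.[H][H]`. The step drawn here, read from left to right, is a loss of dihydrogen from a five-membered ring (a 1,4-elimination across the ring). The reactant `CN1[CH2:8][CH:6]=[C:7](C(F)F)[CH2:3]1` is a five-membered ring of one nitrogen and four carbons, with one carbon-carbon double bond, C6-C7. Going round the ring, the nitrogen is bonded to C8, C8 to C6, C6 to C7, C7 to C3, and C3 back to the nitrogen. C8 and C3 are the two ring methylene carbons, and each is bonded directly to the nitrogen. C8 carries H8 and one further hydrogen; C3 carries H3 and one further hydrogen. C6 bears one hydrogen and is the neighbour of C8. C7 bears no hydrogen; its substituent is the difluoromethyl group, a carbon with two fluorines and one hydrogen. C3 therefore has the substituted carbon C7 as its neighbour, while C8 has C6, so the two methylene carbons differ as drawn. Neither the methyl group nor the difluoromethyl group has a bond that changes. Two bonds break, H8-C8 and C3-H3. One bond forms, H8-H3, and it makes the small product `[H][H]`. Within the ring, C8-C6 rises to a double bond, C7-C3 rises to a double bond, and C6-C7 drops to a single bond. In the ring product `Cn1[cH:8][cH:6][c:7](C(F)F)[cH:3]1`, C8 and C3 each bear a single hydrogen, and the ring now holds two carbon-carbon double bonds. Both barriers are electronic energies in the gas phase, counted from the reactant at its lowest located minimum, on geometries from B3LYP-D3(BJ)/def2-SVP. This step's barrier is 46.0 kcal/mol at B3LYP-D3(BJ)/def2-SVP and 46.9 kcal/mol at B3LYP-D3(BJ)/def2-TZVP: it moves by +0.9 kcal/mol. For that change the class's median is +0.9 kcal/mol over 149 steps computed alike; eight of ten lie between +0.3 kcal/mol and +1.7 kcal/mol; this step lies inside that span. A next step of this class computed alike: its barrier at B3LYP-D3(BJ)/def2-SVP plus the class's median, give or take 0.8 kcal/mol, is what to expect at B3LYP-D3(BJ)/def2-TZVP: it held in eight of ten or more of these steps. On this step itself 46.0 kcal/mol with the median added gives 46.9 kcal/mol, 0.0 kcal/mol from the 46.9 kcal/mol at B3LYP-D3(BJ)/def2-TZVP: within that allowance.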